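Which bonds change in the step `[N-:8]=[N+:5]=[O:2].O=C(Oc1ccccc1)[CH:9]=[CH2:3]>>O=C(Oc1ccccc1)[C@@H:9]1[O:2][N:5]=[N:8][CH2:3]1`, and what barrier does the calculation find for it?

The ring of atoms in which the bonds change holds five atoms at the saddle point: O2, N5, N8, C3 and C9. As drawn, from left to right, this step is a 1,3-dipolar cycloaddition of nitrous oxide to an alkene.

One molecule, `[N-:8]=[N+:5]=[O:2]`, is nitrous oxide, a chain of three atoms with N5 in the middle. As drawn, N5 carries the formal positive charge and the end atom N8 the formal negative charge, and N5 is double-bonded to each of its neighbours, N8 and O2. The other molecule, `O=C(Oc1ccccc1)[CH:9]=[CH2:3]`, is the phenyl ester of acrylic acid. Its carbon-carbon double bond is C9-C3. C3 is the methylene end of the alkene and bears two hydrogens. C9 bears one hydrogen and the carbonyl carbon of the ester group. That carbonyl carbon also bears the oxygen that links it to the phenyl ring. No bond of the ester group or of the phenyl ring stands among those that change.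

Each end of the three-atom chain is joined to one carbon of the alkene: O2 to C9, the carbon with the ester group, and N8 to C3, the methylene end. O2-C9 forms, and N8-C3 forms in the same step. C9-C3 drops to a single bond, and O2-N5 drops to a single bond. N8-N5 is drawn as a double bond on both sides of the arrow.

The product `O=C(Oc1ccccc1)[C@@H:9]1[O:2][N:5]=[N:8][CH2:3]1` has a new ring of one oxygen, two nitrogens and two carbons, and it carries no formal charge. C9 is now a stereocentre that bears the ester group and one hydrogen, and C3 is a ring methylene.

Counted from the separated molecules; in this class two molecules meet at the saddle point; all at B3LYP-D3(BJ)/def2-SVP, geometries and harmonic frequencies too, as ideal gases at 298.15 K and 1 atm each. From electronic to Gibbs free energy a barrier adds three changes: zero-point energy, thermal enthalpy, and entropy times minus the temperature. The barrier goes from 23.3 kcal/mol in electronic energy to 34.8 kcal/mol in free energy: by +11.5 kcal/mol. By itself the entropy term is +11.4 kcal/mol: two molecules that moved freely are one unit at the saddle point, and that motion is now vibration. Four in five of 76 counted reactions of the class show a correction from +11.7 kcal/mol to +12.3 kcal/mol, median +12.0 kcal/mol; here it lies under that range. Adding 12.0 kcal/mol to the electronic barrier of each of these reactions gave the one in free energy to within 0.3 kcal/mol in at least four cases in five: the margin to keep. For this reaction the sum is 35.3 kcal/mol, the computed barrier 34.8 kcal/mol: a gap of 0.5 kcal/mol, outside the margin.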